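`[CoH:4]<-1(<-[CH2:3]=[CH:1]1[C@@](O)(C/C=C/C(O)(C)C)C)(<-[C-]#[O+])(<-[C-:6]#[O+])<-[P:2](C)(C)c1ccccc1`

Next to the cobalt in this catalytic step sit a hydride, H4, and a terminal alkene, C1-C3, whose inner carbon C1 carries a tertiary alcohol carbon with a methyl group and a side chain that holds another alkene and another tertiary alcohol. Here is the step: `[CoH:4]<-1(<-[CH2:3]=[CH:1]1[C@@](O)(C/C=C/C(O)(C)C)C)(<-[C-]#[O+])(<-[C-:6]#[O+])<-[P:2](C)(C)c1ccccc1>>[Co:4](<-[C-:6]#[O+])([C@@H:1]([CH3:3])[C@@](C)(O)C/C=C/C(C)(O)C)(<-[C-]#[O+])<-[P:2](c1ccccc1)(C)C`. The step is a hydride shift from cobalt to the end carbon of a bound alkene. At the start Co4 bears dimethylphenylphosphine and two carbon monoxide ligands. In the drawing of the end, C1 is bonded to Co4 and C3 has become a methyl group on C1, while the phosphine and both carbon monoxide ligands stay on the metal. C3-H4 forms while Co4-H4 and Co4-C3 turn into an agostic contact. At the end H4 and C3 are held by Co4 in an agostic contact, which the drawing does not show. The alkene starts lined up with the bond from Co4 to H4. At the start P2 stands opposite H4 on Co4, and at the end it still stands opposite H4. Both geometries and energies were computed with OrbMol v2, which is a neural network potential; OrbMol v2 approximates ωB97M-V/def2-TZVPD, and a small network taught at this level on similar steps corrected energies and geometries alike. All three points were treated as singlets.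

The forecaster had the structures, the type of step, the method and a remark on the start, but no number. The forecaster read the start as a saturated cobalt hydride and the end as an unsaturated alkyl, and it reasoned that a strong carbon-hydrogen bond and a metal-carbon bond paid for the lost metal-hydrogen bond and alkene contact. It expected little reorganisation on the way to C3, and it judged the shift easy for that reason. It also reasoned that the carbon monoxide ligands drew density from the metal and made the alkene more receptive, while the phosphine helped the shift and stabilised the electron-poor product. It saw the main penalty in the secondary alkyl at C1, crowded by the carbinol carbon beside the phosphine and carbonyls, and it judged that this lifted the barrier above that of a simple terminal alkene, though not far. It expected the vacant site to be partly filled by an agostic contact from the new methyl group or by the nearby hydroxyl oxygen, which left the step mildly downhill. For the saddle the forecaster pictured a tight arrangement with H4 bridging Co4 and C3, and it reasoned that an even step with an agostic end left the metal-hydrogen bond only a little stretched and the new carbon-hydrogen distance still long.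

The measure is gas-phase electronic energy, from the starting form. The calculation found a saddle point 1.4 kcal/mol above the start. The barrier belongs to a single initial conformer. For the barrier the guess was 8.0 kcal/mol, 6.6 kcal/mol too high. Counted from the start, the final form is 1.7 kcal/mol lower. On end minus start the forecaster gave -3.0 kcal/mol, which is 1.3 kcal/mol too low. One barrier of the step, forward or back, lies near the error of the method. Zero-point energy is left out of the electronic energies, while a hydrogen moves in this step.

How far has the hydrogen travelled at the transition state? C3-H4 goes from 1.65 Å at the saddle point to 1.23 Å in the product form. For C3-H4 at the saddle the guess, 1.65 Å, equals what was computed. And what does the metal keep of it? Co4-H4 is 1.47 Å in the reactant form, 1.49 Å at the saddle point and 1.62 Å in the product form. The guess of 1.56 Å for Co4-H4 at the saddle point was 0.07 Å too long. Co4-C3 comes to 2.12 Å at the saddle point, against 2.18 Å in the reactant form and 2.13 Å in the product form. At the saddle point the angle C1-Co4-H4 comes to 89°. What happens to the old alkene? C1-C3 is 1.36 Å in the reactant form, 1.40 Å in the transition state and 1.47 Å in the product form. At the saddle point Co4-C1 is 2.10 Å, in the product form 1.99 Å. And the other ligands? Co4-P2 moves from 2.20 Å through 2.18 Å in the transition structure to 2.14 Å. At the saddle point Co4-C6 is 1.78 Å; it is 1.76 Å in the reactant form and 1.81 Å in the product form. Forms with the ligands rearranged were not computed. No other reactive group of the molecule was examined. The calculation did not choose which carbon ends on cobalt; the drawing set it.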